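The groups at the reacting atoms can be read off the reaction as drawn: `O=C(C(F)(F)F)[C:5]#[N+:4][S-:8].CC/[CH:1]=[CH:7]/C=O>>CC[C@@H:1]1[S:8][N:4]=[C:5](C(=O)C(F)(F)F)[C@H:7]1C=O`. As drawn, from left to right, this step is a 1,3-dipolar cycloaddition of a nitrile sulfide to an alkene. The nitrile sulfide `O=C(C(F)(F)F)[C:5]#[N+:4][S-:8]` holds an open chain of three atoms, C5, N4 and S8, with a triple bond C5-N4, a formal positive charge on N4 and a formal negative charge on the terminal S8. C5 bears a carbonyl group, and the carbon of that carbonyl bears a trifluoromethyl group; S8 bears no substituent. In the alkene `CC/[CH:1]=[CH:7]/C=O` the double bond C7-C1 joins two carbons that each carry one hydrogen. C1 bears an ethyl group and C7 a formyl group, and these two groups stand trans across the double bond as drawn. Two bonds form, and each joins an end of the three-atom chain to an alkene carbon: C5-C7 links the carbon bearing the carbonyl group to the carbon bearing the formyl group, and S8-C1 links the sulfur to the carbon bearing the ethyl group. No bond breaks in the drawn structures. C7-C1 drops to a single bond, and C5-N4, triple in the nitrile sulfide, is a double bond in the product. The product `CC[C@@H:1]1[S:8][N:4]=[C:5](C(=O)C(F)(F)F)[C@H:7]1C=O` contains a new five-membered ring of sulfur, nitrogen and three carbons. It is drawn with no formal charges, and C1 and C7 are now stereocentres. Gas phase, electronic energies, barriers from the complex of the two partners; the geometries come from B3LYP-D3(BJ)/def2-SVP. From the separated molecules this step's barrier at M06-2X/def2-TZVP reads 6.9 kcal/mol; they first bind to a complex 5.6 kcal/mol below them, and from that complex the barriers here are counted. The barrier of this step: 12.5 kcal/mol at M06-2X/def2-TZVP; 11.8 kcal/mol at ωB97M-V/def2-TZVP; the move, -0.7 kcal/mol. Among the 667 steps of its class computed alike the median move is -0.9 kcal/mol; between -1.5 kcal/mol and -0.3 kcal/mol lie eight of ten: this step lies inside that span. In eight of ten or more of these steps the class's median, added to the barrier at M06-2X/def2-TZVP, gave the barrier at ωB97M-V/def2-TZVP to within 0.6 kcal/mol: on a next step of the class computed alike allow for that much. This step's own sum, 11.6 kcal/mol, misses its barrier at ωB97M-V/def2-TZVP by 0.2 kcal/mol: within the allowance; with nothing added the two barriers lie 0.7 kcal/mol apart; this step is itself among the 667 steps counted.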